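The bonds to be made and broken are read from the reaction as drawn: `O=c1o[cH:7][cH:3][cH:6][cH:4]1.N#C/[CH:8]=[CH:5]/Cl>>N#C[C@H:8]1[C@@H:4]2C(=O)O[C@@H:7]([CH:3]=[CH:6]2)[C@@H:5]1Cl`. The step drawn here, read from left to right, is a Diels-Alder reaction of a 2-pyrone with an alkene. On the left stands a cyclic ester whose ring holds the ring oxygen, the carbonyl carbon and the ring carbons C4, C6, C3 and C7; C4 is bonded to the carbonyl carbon and C7 to the ring oxygen. Its partner is an open-chain alkene with the double bond C8-C5, where C8 bears the cyano group and C5 the chlorine, and each of the two carbons also carries one hydrogen. Two bonds form, C4-C8 and C7-C5, and no bond breaks. C8-C5 drops to a single bond, as do C4-C6 and C3-C7, while C6-C3 rises to a double bond. The product is one bicyclic molecule in which the bridgeheads C4 and C7 are linked by three bridges: the cyclic ester bridge of the carbonyl carbon and the oxygen, the alkene bridge C6-C3, and the saturated bridge C8-C5. The carbons C4, C7, C8 and C5 are stereocentres as drawn. One set of geometries, optimised at B3LYP-D3(BJ)/def2-SVP, serves both levels; a reaction energy is the difference between the separate, relaxed molecules of the two sides; the energies are electronic, in the gas phase. This step's reaction energy reads -23.6 kcal/mol at M06-2X/def2-TZVP and -27.8 kcal/mol at ωB97M-V/def2-TZVP; the shift is -4.2 kcal/mol. Within the class, over 317 counted steps, the median shift is -4.1 kcal/mol, with eight of ten between -4.7 kcal/mol and -3.5 kcal/mol; this step is among those counted and lies inside that span. With a further step of this class in hand, take 4.1 kcal/mol off its reaction energy at M06-2X/def2-TZVP to estimate the one at ωB97M-V/def2-TZVP, allowing 0.6 kcal/mol, that span's farthest reach from its median; the margin is on the shift between the two levels alone, not on how accurate either level is. Applied to this step, the rule turns -23.6 kcal/mol into -27.7 kcal/mol (less 4.1 kcal/mol); the calculation at ωB97M-V/def2-TZVP has -27.8 kcal/mol, 0.1 kcal/mol away, inside the margin.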